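`C[CH-:3]/[NH+:7]=[C:8](/N)[N:2](N)[CH2:5]C`

C3 in the reaction `C[CH-:3]/[NH+:7]=[C:8](/N)[N:2](N)[CH2:5]C>>C[CH:3]([NH:7]/[C:8](N)=[N:2]/N)[CH2:5]C` carries a methyl group, one hydrogen and the formal negative charge, and it is bonded to N7. N7 bears one hydrogen and the formal positive charge and has its double bond to C8. C8 holds an amino group and N2. N2 in turn bears a second amino group and an ethyl group, attached through its methylene carbon C5. The two formal charges sit on neighbouring atoms, and neither side of the arrow holds a ring. On the right, C3 bears the methyl group, the ethyl group, one hydrogen and N7; C8 keeps its amino group and has its double bond to N2, which keeps its own amino group; no formal charge remains. The ethyl group is thus attached to N2 on the left and to C3 on the right, through C5 on both sides. Along the chain, two atoms, N7 and C8, stand between C3 and N2. Reading the two sides against each other, C3-C5 forms, C5-N2 breaks, N7-C8 drops to a single bond and C8-N2 rises to a double bond, while C3-N7 is drawn as a single bond on both sides.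

The height of the path and the place of its transition state come from the calculation. For these, by bond order is meant the Wiberg bond order in the IAO basis, and what follows is electronic energy at B3LYP-D3(BJ)/def2-SVP in the gas phase wherever nothing else is named, with each barrier counted from the minimum at the reactant end of the path. Along the path the bonds change in one stage. C5 is the atom to watch, through its two bonds C5-N2 and C3-C5: at 1% of the stretch of the path in which the bonds change the electronic energy at B3LYP-D3(BJ)/def2-SVP in the gas phase is 16.9 kcal/mol above the minimum at the reactant end of the path, with C3-C5 at 2.81 Å (bond order 0.05), C5-N2 at 1.59 Å (0.90).

Where does the transition state lie? The transition state lies at 36% of the stretch of the path in which the bonds change. How high is the barrier there? The calculation gives a barrier in electronic energy above the minimum at the reactant end of the path at B3LYP-D3(BJ)/def2-SVP in the gas phase that comes to 34.4 kcal/mol. Beside it stands a barrier in electronic energy above the minimum at the reactant end of the path at ωB97M-V/def2-TZVP//B3LYP-D3(BJ)/def2-SVP in the gas phase that comes to 35.5 kcal/mol. How far have the bond changes come at the transition state? Judged by how far the bond changes have come at the transition state, 43% on average (under 40% early, over 60% late), the transition state is central; the per cent of the stretch says where it lies on the way, which is another measure.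

Beyond the transition state, C3-C5 and C5-N2 are read once more: at 73% of the stretch of the path in which the bonds change the electronic energy at B3LYP-D3(BJ)/def2-SVP in the gas phase is 12.2 kcal/mol above the minimum at the reactant end of the path, with C3-C5 at 2.22 Å (bond order 0.74), C5-N2 at 2.41 Å (0.09). The point at 73% of that stretch is not the path's end: its energy stands 68.0 kcal/mol above the minimum at the product end of the path. The step carries a -55.8 kcal/mol reaction energy in electronic energy between the minima at the two ends of the path at B3LYP-D3(BJ)/def2-SVP in the gas phase. B3LYP-D3(BJ)/def2-SVP puts this step's reaction energy too high: on the same geometries ωB97M-V/def2-TZVP gives -64.6 kcal/mol.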